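We start at the reactant end of the path, with every bond as the drawing has it: `CC[N:5]=[N+:6]=[N-:4].C[C:3](C)=[CH:8]OC(F)(F)F>>CC[N:5]1[N:6]=[N:4][C@@H:8](OC(F)(F)F)[C:3]1(C)C`. As drawn, from left to right, this step is a 1,3-dipolar cycloaddition of an azide to an alkene.

Let us read the left side atom by atom. In `CC[N:5]=[N+:6]=[N-:4]` an ethyl group stands on N5. N5 is joined to N6, which carries the formal plus charge, and N6 is joined to N4, which carries the formal minus charge. In `C[C:3](C)=[CH:8]OC(F)(F)F` the double bond runs between C3 and C8. C3 bears two methyl groups. C8 bears one hydrogen and the oxygen of the trifluoromethoxy group. So the chain of three nitrogens offers two end atoms, N5 and N4, and the double bond offers two more, C3 and C8.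

Now the right side, `CC[N:5]1[N:6]=[N:4][C@@H:8](OC(F)(F)F)[C:3]1(C)C`. This molecule holds a five-membered ring. Reading round it, we pass N5, N6, N4, C8 and C3, and then come back to N5. N5 still bears the ethyl group, C3 still bears its two methyl groups, and C8 still bears the oxygen with its three fluorines. Two new bonds are drawn, N5-C3 and N4-C8. C3-C8 drops to a single bond, and so does N5-N6.

Two quantities will carry us along the path, energy and bond order. The setting, unless another is named: electronic energy, B3LYP-D3(BJ)/def2-SVP, the gas phase, with a barrier measured from the complex of the two partners. Throughout, by bond order is meant the Wiberg bond order in the IAO basis.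

The atoms to watch are N5 and C3 on one side, N4 and C8 on the other. On the computed path, 24% of the way along the stretch of the path in which the bonds change, the electronic energy at B3LYP-D3(BJ)/def2-SVP in the gas phase lies 21.7 kcal/mol above the complex of the two partners; N5-C3 measures 2.31 Å (bond order 0.16), N4-C8 measures 2.30 Å (0.19).

Where on the path does the transition state lie? The transition state lies at 40% of the stretch of the path in which the bonds change. How far have the two new bonds come there? The two forming bonds have made 34% of their change in bond order at the transition state, on average: by that measure (under 40% early, over 60% late) it is early; where it lies on the way, in per cent of the stretch, is another measure. And how high does the transition state stand? The calculation gives a 24.2 kcal/mol barrier above the complex of the two partners, in electronic energy at B3LYP-D3(BJ)/def2-SVP in the gas phase. Beside it stands a 28.2 kcal/mol barrier above the complex of the two partners, in electronic energy at ωB97M-V/def2-TZVP//B3LYP-D3(BJ)/def2-SVP in the gas phase. Along the path the bonds change in one stage.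

We go on along the path and look again at N5-C3 and N4-C8. In the calculation, 97% of the way along the stretch of the path in which the bonds change, the electronic energy at B3LYP-D3(BJ)/def2-SVP in the gas phase lies 9.7 kcal/mol below the complex of the two partners; N5-C3 measures 1.63 Å (bond order 0.86), N4-C8 measures 1.53 Å (0.96). The point at 97% of that stretch is not the path's end: its energy stands 10.2 kcal/mol above the minimum at the product end of the path. Computed for the step is a reaction energy that comes to -19.9 kcal/mol between the minima at the two ends of the path, in electronic energy at B3LYP-D3(BJ)/def2-SVP in the gas phase.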